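`C[N:8]1[CH2:9]C(O)[CH2:3]1`

For the bonds H9-H3, C9-H9 and C3-H3 in `C[N:8]1[CH2:9]C(O)[CH2:3]1>>C[N+:8]1=[CH:3]C(O)[CH-:9]1.[H][H]`, which are made, which are broken, and what barrier does the calculation give for this step? Sorted by what happens to the bonds, this step stands with steps that start from one molecule, from two public data sets, recomputed alike, in which likewise a hydrogen-hydrogen bond forms, two carbon-hydrogen bonds break and a carbon-nitrogen single bond becomes a double bond. In the steps of one class the same bonds change and the same ones share an atom; the members have at most 7 non-hydrogen atoms.

The reactant is an azetidine, a four-membered ring of N8, C9, C3 and one further carbon. N8 bears a methyl group outside the ring. C9 and C3 are methylene carbons, each with two hydrogens, and H9 stands on C9 while H3 stands on C3. These two carbons are not bonded to each other: N8 links them on one side of the ring, and the carbon bearing the hydroxyl group links them on the other. The new bond is H9-H3, and C9-H9 and C3-H3 break, which gives molecular hydrogen as the second product. At the saddle point the reacting atoms form a ring of five atoms. In the organic product, N8-C3 rises to a double bond, N8 bears a positive formal charge, and C3 keeps one hydrogen. C9 also keeps one hydrogen and bears a negative formal charge. The two charges stand on neighbouring atoms of one neutral molecule.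

Counted from the minimum at the reactant end of the path: electronic energies, gas phase, geometries from B3LYP-D3(BJ)/def2-SVP throughout. At B3LYP-D3(BJ)/def2-SVP this step's barrier is 81.3 kcal/mol, at ωB97M-V/def2-TZVP 85.9 kcal/mol: a move by +4.6 kcal/mol. Eight of ten of the 49 steps of its class computed alike show a move between +6.3 kcal/mol and +10.4 kcal/mol, with a median of +8.4 kcal/mol: this step lies under the lower end of that span. For a next step of this class computed alike, add the class's median to its barrier at B3LYP-D3(BJ)/def2-SVP and allow 2.1 kcal/mol either way for the barrier at ωB97M-V/def2-TZVP: in the class itself that held for eight of ten or more of the steps. If nothing is added, this step's barrier at B3LYP-D3(BJ)/def2-SVP is 4.6 kcal/mol off the one at ωB97M-V/def2-TZVP; the sum with the median, 89.7 kcal/mol, is 3.8 kcal/mol off, outside the allowance. This step is one of the 49 steps counted.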